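On seeing `S1C[C@@H](O[C@@H]1CO)On1c2c(nc1)c(OC)nc[n:1]2.[CH2:2]([Br:3])c1ccc(F)cc1>>[n+:1]1([CH2:2]c2ccc(F)cc2)cnc(c2ncn(O[C@H]3CS[C@@H](CO)O3)c21)OC.[Br-:3]`, the forecaster thought that N1 would attack C2 from the back while Br3 left. What happens here is a displacement of halide from an alkyl halide by a pyridine-type ring nitrogen. What would such an attack have to pay for? The forecaster reasoned that two neutral molecules giving an ion pair would have only the attraction between the developing cation and bromide to pay for the separated charge.

How good a nucleophile would N1 be? The forecaster judged that it would be a weak one, because the electron-poor purine ring and the electronegative oxygen on the neighbouring ring nitrogen should reduce its donor power. It thought that the methoxy group would give some relief. What might ease the attack? The forecaster argued that the benzylic carbon would stabilise a cation-like centre through the aromatic ring. It reasoned that the large delocalised cation could hold bromide well. The forecaster assumed that the attraction between the two partners before reaction would have to be given up. From these opposing features the forecaster inferred one value for the barrier.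

What of the two bonds? The forecaster reasoned that the benzylic centre and the demand for charge separation would stretch the carbon-bromine bond strongly. It expected the forming N1-C2 bond to be clearly longer than a finished bond but well developed. The forecaster inferred a value for each length.

What can test all this, and on what footing? The source of structures and energies is a neural network potential named OrbMol v2. The scale is gas-phase free energy (low modes after Grimme, at 298 K and 1 atm), from the partners' complex, save where noted.

How high is the barrier, then? The calculation arrives at a barrier that comes to 27.4 kcal/mol. The blind guess of 26.0 kcal/mol for the barrier ended up 1.4 kcal/mol too low. The path started from a single starting conformer.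

What shape has the saddle point? Its geometry has N1-C2-Br3 at 165° in the transition state. Before any bond is weighed, the terms need fixing. GFN2-xTB provided the Wiberg bond orders and the charges. The two changing bonds stand at an N1-C2 bond order of 0.34 in the transition structure and a C2-Br3 bond order of 0.43. The two partners need a word as well: the substrate has given up charge at the transition state, and the fluorobenzyl bromide has taken up charge at the transition state.

Which distances answer the remaining questions? Take the forming bond. The optimised structures have an N1-C2 distance of 1.49 Å at the product end of the path and N1-C2 at 1.97 Å in the transition state. The forecast of 2.03 Å for N1-C2 lay 0.06 Å too long.

And the bond to bromine? The calculation shows C2-Br3 measuring 1.97 Å at the path's start and C2-Br3 at 2.63 Å at the saddle point. The forecast of 2.50 Å for C2-Br3 lay 0.13 Å too short. The potential mimics ωB97M-V/def2-TZVPD.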